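`C/[N:2]=[CH:9]/[CH:8]=[CH:3]\[O:4][C:1](=O)C1CCC1`

What do you have to make and break, at N2-C1 and O4-C1, to get across `C/[N:2]=[CH:9]/[CH:8]=[CH:3]\[O:4][C:1](=O)C1CCC1>>C[N:2](/[CH:9]=[CH:8]\[CH:3]=[O:4])[C:1](=O)C1CCC1`? As drawn, from left to right, this step is a 1,5-shift of an acyl group from oxygen to nitrogen. Each side is one neutral molecule, so you can read the whole step along a single chain. What do you see on the left? You see an open chain with an imine at one end, where N2 is double-bonded to C9, and an enol ester at the other, where O4 on C3 carries the acyl carbon C1. On the C8-C3 double bond, C9 and O4 are drawn cis. And on the right? The same chain now has a tertiary amide at one end and an aldehyde at the other. Which bonds are new, and which are gone? N2-C1 forms, and O4-C1 breaks. What happens to the bonds between N2 and O4? N2-C9 drops to a single bond, C9-C8 rises to a double bond, C8-C3 drops to a single bond, and C3-O4 rises to a double bond. On the right, N2 and C3 are drawn cis on the C9-C8 double bond. What sits at the reacting atoms? C1 is a carbonyl carbon bearing a cyclobutane ring, N2 bears a methyl group, and C3 and C9 each bear one hydrogen. In this class one molecule becomes another; for both reaction energies the reactant side's energy is taken off the product side's: a difference between the reactant and the product, each at its lowest located minimum; everything here is at B3LYP-D3(BJ)/def2-SVP in the gas phase, the geometries and harmonic frequencies too; each species counts as an ideal gas at 1 atm, 298.15 K. The electronic reaction energy of this step, -8.6 kcal/mol, becomes -6.5 kcal/mol in free energy: the correction amounts to +2.1 kcal/mol. The entropy term alone comes to +1.4 kcal/mol: as many molecules leave as entered, and what changes is mostly vibration; the remaining +0.7 kcal/mol of the correction comes from zero-point energy and thermal enthalpy. For the 14,077 computed steps of whatever class in which one molecule becomes another, the largest with 26 non-hydrogen atoms, the median correction is 0.0 kcal/mol, four in five from -1.7 kcal/mol to +2.8 kcal/mol; a step of an unknown class can go by its electronic reaction energy alone, give or take 2.8 kcal/mol. Among 156 counted steps of this class the median correction is +1.4 kcal/mol; +0.5 kcal/mol to +2.4 kcal/mol holds four in five; the step told here stands inside that range. The reaction energy in free energy of a further step of this class is estimated by its electronic reaction energy plus 1.4 kcal/mol, the margin being 1.0 kcal/mol (how far that range reaches from its median); neither margin says how accurate a reaction energy is at this level: each measures the spread of the correction. Here the rule by the count of molecules leaves -8.6 kcal/mol as it stands, and the calculation gives -6.5 kcal/mol: a gap of 2.1 kcal/mol, inside that rule's margin of 2.8 kcal/mol. By the class's rule the estimate is -8.6 kcal/mol plus 1.4 kcal/mol, or -7.2 kcal/mol: a gap of 0.7 kcal/mol to the computed -6.5 kcal/mol, inside that rule's margin of 1.0 kcal/mol; here the class's rule comes nearer.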